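Which bonds change, and between which labelled atoms, in the step `O=C(C(F)(F)F)[C@H:5]([C:7]#[CH:2])[O:3][CH:6]=[CH2:8]>>O=C(C(F)(F)F)[CH:5]=[C:7]=[CH:2][CH2:8][CH:6]=[O:3]`?

The reactant `[CH:2]#[C:7][C@H:5]([O:3][CH:6]=[CH2:8])C(=O)C(F)(F)F` has a stereocentre at C5, drawn with one hydrogen and three other groups: the oxygen O3, the alkyne carbon C7, and a ketone carbonyl carbon that carries a trifluoromethyl group. C7 is triple-bonded to C2, a terminal carbon with one hydrogen. O3 is also bonded to the vinyl group, in which C6 bears one hydrogen and is double-bonded to C8, a methylene end. The reacting atoms make up the chain C2, C7, C5, O3, C6, C8. The ketone group stands on C5, outside this chain, and its own bonds stay as drawn.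

The step drawn here, read from left to right, is a propargyl Claisen-type [3,3]-sigmatropic rearrangement to an allene.

One bond forms and one breaks. C8-C2 forms, joining the two ends of the chain, and O3-C5 breaks. Four other bonds change their order: C6-O3 rises to a double bond, C5-C7 rises to a double bond, C8-C6 drops to a single bond, and C7-C2 drops from a triple to a double bond. At the transition state the reacting atoms form a ring of six atoms, with the ketone carbonyl group s-cis to the forming C5-C7 double bond. The product `[O:3]=[CH:6][CH2:8][CH:2]=[C:7]=[CH:5]C(=O)C(F)(F)F` is open-chain. New in it are the allene unit of C5, C7 and C2 and the aldehyde group of C6 and O3. C5 now bears one hydrogen and the ketone group, and C2 bears one hydrogen and the methylene carbon C8, which links it to the aldehyde carbon C6.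

Electronic energies in the gas phase, barriers from the reactant at its lowest located minimum; both levels on geometries from B3LYP-D3(BJ)/def2-SVP.

The barrier of this step: 24.9 kcal/mol at B3LYP/def2-SVP; 23.8 kcal/mol at B3LYP-D3(BJ)/def2-SVP; the move, -1.1 kcal/mol.

That move has a median of -2.3 kcal/mol in its class (112 steps computed alike) and runs from -3.9 kcal/mol to -1.1 kcal/mol in eight of ten: this step lies at the upper edge of that span.

In eight of ten or more of these steps the class's median, added to the barrier at B3LYP/def2-SVP, gave the barrier at B3LYP-D3(BJ)/def2-SVP to within 1.6 kcal/mol: on a next step of the class computed alike allow for that much.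

For this step too the sum came within the allowance: 22.6 kcal/mol, 1.2 kcal/mol from its barrier at B3LYP-D3(BJ)/def2-SVP.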